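Which bonds have to be made and broken in this step, `O=c1o[cH:7][cH:4][cH:1][c:8]1C(F)(F)F.O=[N+]([O-])c1ccc([C:2]#[CH:3])cc1>>O=C1O[C@H:7]2[CH:4]=[CH:1][C@:8]1(C(F)(F)F)[C:2](c1ccc([N+](=O)[O-])cc1)=[CH:3]2`?

As drawn, from left to right, this step is a Diels-Alder reaction of a 2-pyrone with an alkyne. Two bonds have to be made, C8-C2 and C7-C3, and no bond breaks. Four others change order, and we can read them off the two molecules.

The pyrone `O=c1o[cH:7][cH:4][cH:1][c:8]1C(F)(F)F` is a six-membered ring of five carbons and one oxygen. Going round from the ring oxygen, you meet C7, C4, C1 and C8, and then the carbonyl carbon, which closes the ring back to the oxygen. C7, C4 and C1 each carry one hydrogen. C7 is bonded to the ring oxygen. C8 carries the trifluoromethyl group and is bonded to the carbonyl carbon. Write the ring with localised bonds, and C8-C1 and C4-C7 are double while C1-C4 is single.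

The alkyne `[CH:3]#[C:2]c1ccc([N+](=O)[O-])cc1` is a terminal one. C3 is its end carbon and carries one hydrogen, and C2 carries a phenyl ring with a nitro group para to the triple bond.

C8 bonds to C2 and C7 bonds to C3. C8-C1 drops to a single bond, C4-C7 drops to a single bond, and C1-C4 rises to a double bond. C2-C3, a triple bond in the alkyne, is a double bond in the product.

The product holds a new six-membered carbon ring of C7, C4, C1, C8, C2 and C3. C7 and C8 are now bridgeheads joined by three bridges: the C1-C4 double bond, the C2-C3 double bond, and the carbonyl carbon with the ring oxygen.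

Barriers from the separated molecules, in electronic energy, in the gas phase, on geometries optimised at B3LYP-D3(BJ)/def2-SVP. The barrier of this step: 26.5 kcal/mol at B3LYP/def2-SVP; 15.3 kcal/mol at B3LYP-D3(BJ)/def2-SVP; the move, -11.2 kcal/mol. Its class, 163 steps computed alike, has a median of -9.9 kcal/mol for that change, with eight of ten from -11.0 kcal/mol to -8.7 kcal/mol: this step lies under the lower end of that span. Add the class's median to a barrier at B3LYP/def2-SVP: in eight of ten or more of these steps the sum lay within 1.2 kcal/mol of the barrier at B3LYP-D3(BJ)/def2-SVP; on a next step of the class allow for as much. For this step the sum is 16.6 kcal/mol and the barrier at B3LYP-D3(BJ)/def2-SVP 15.3 kcal/mol: 1.3 kcal/mol apart, outside the allowance; taken as it is, the barrier at B3LYP/def2-SVP misses that at B3LYP-D3(BJ)/def2-SVP by 11.2 kcal/mol; this step is one of the 163 steps counted. With the geometries unchanged, a better level, ωB97M-V/def2-TZVP, gives this step a barrier of 23.6 kcal/mol.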